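I start with what is drawn. The hydrogen member is `[CH2:7]=[CH:9][CH:1]=[CH2:3].COc1ccccc1[CH:6]=[O:8]>>COc1ccccc1[C@H:6]1[CH2:7][CH:9]=[CH:1][CH2:3][O:8]1`. The fluoro member is `F/[CH:7]=[CH:9]/[CH:1]=[CH2:3].COc1ccccc1[CH:6]=[O:8]>>COc1ccccc1[C@@H:6]1[C@@H:7](F)[CH:9]=[CH:1][CH2:3][O:8]1`.

I read the atoms off first. C6 is the aldehyde carbon and O8 is its oxygen. C6 carries an aryl ring with a methoxy group ortho to it, and that ring is the same in both members. C7 and C3 are the two ends of the diene. Two bonds form, C7-C6 and C3-O8. C9-C1 rises to a double bond. C6-O8, C7-C9 and C1-C3 each drop to a single bond. The product ring has six atoms. Both members pass through an exo transition state with six reacting atoms in its ring.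

Now the change. It sits on C7, a hydrogen in one member and a fluorine in the other. The changed atom itself forms a new bond.

The forecaster reasoned that the aldehyde would be the electron-poor partner. It reasoned that the diene end attacking C6 should be the nucleophilic one. It argued that fluorine should deplete C7 by induction and that its donation should mainly enrich C3. It judged this placement a mismatch. It expected repulsion from the fluorine lone pairs near the carbonyl oxygen as well. The forecaster expected the hydrogen member to have the lower barrier. It also guessed a size for the gap.

Energies are given in electronic energy at ωB97M-V/def2-TZVP//B3LYP-D3(BJ)/def2-SVP in the gas phase and a barrier is counted from the separated molecules, unless something else is named. The blind forecast that the hydrogen member would have the lower barrier holds: the barrier in electronic energy above the separated molecules at ωB97M-V/def2-TZVP//B3LYP-D3(BJ)/def2-SVP in the gas phase for the fluoro member, 28.6 kcal/mol, is higher than that for the hydrogen member, 26.7 kcal/mol. On the width of the gap, the blind forecast of 2.5 kcal/mol for the gap by which the hydrogen member would lie below the other, both barriers taken in electronic energy above the separated molecules at ωB97M-V/def2-TZVP//B3LYP-D3(BJ)/def2-SVP in the gas phase, came out 0.6 kcal/mol too large, which counts as a hit. I carry this forward: the barrier in electronic energy above the separated molecules at ωB97M-V/def2-TZVP//B3LYP-D3(BJ)/def2-SVP in the gas phase of the fluoro member lies 1.9 kcal/mol above that of the hydrogen member.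

Next I look inside each transition state. Charges are IAO charges and bond orders are Wiberg bond orders in the IAO basis, at B3LYP-D3(BJ)/def2-SVP.

The fluorine sits on C7. The next bond to ask about is C7-C6, and then C3-O8. The hydrogen member shows 2.14 Å for C7-C6 and 1.93 Å for C3-O8 at the transition state of the hydrogen member. The fluoro member shows 2.14 Å for C7-C6 and 1.90 Å for C3-O8 at the transition state of the fluoro member. The two members are about the same in the C7-C6 distance, the charge on C3, the charge on C6 and the charge on O8, all at the transition state.

How evenly do the two new bonds come on? C3-O8 and C7-C6 are about equally far along at the transition state of the hydrogen member, and C3-O8 and C7-C6 are about equally far along at the transition state of the fluoro member. Where on the path do the saddle points stand? The transition state is central in both members.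

Now I go back to the atom that carries the change. At C7, the charge on C7 at the transition state of the hydrogen member, -0.29 e, is more negative than that at the transition state of the fluoro member, 0.13 e.

Where does the step end? The reaction energy in electronic energy between the separate, relaxed molecules of the two sides at ωB97M-V/def2-TZVP//B3LYP-D3(BJ)/def2-SVP in the gas phase for the hydrogen member, -24.9 kcal/mol, and that for the fluoro member, -24.1 kcal/mol, are about the same.

One more pair of barriers remains. The hydrogen member has a barrier of 21.6 kcal/mol in electronic energy above the separated molecules at B3LYP-D3(BJ)/def2-SVP in the gas phase for the hydrogen member. The fluoro member comes to a barrier of 22.6 kcal/mol in electronic energy above the separated molecules at B3LYP-D3(BJ)/def2-SVP in the gas phase for the fluoro member.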